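On seeing the structures, the forecaster thought of a four-centre addition with an unusual sense. The reactants are the imine `[H]/[N:1]=[CH:7]/C` and ammonia, `[NH3:3]`; the single product is `C[CH2:7][NH:1][NH2:3]`. Between these pictures N1-N3 forms, C7-H3 forms and N3-H3 breaks. The double bond drawn between C7 and N1 in the reactant is drawn single in the product. The four reacting atoms N1, C7, H3 and N3 make up a ring at the saddle point.

The forecaster reasoned that such a small ring would force the bridging hydrogen into poor alignment with the orbitals being made and broken. It reasoned that the imine carbon would be the electrophilic end, so that delivering a hydrogen there should run against the polarity of the imine. The forecaster argued that the new bond between two nitrogen atoms would be weak because of repulsion between adjacent lone pairs, so that the product should offer no pull on the transition state. The methyl group on the carbon was expected to give no help either. From these points the forecaster inferred a barrier of the kind it associated with four-centre hydrogen transfers. The forecaster assumed a reaction energy close to zero and a synchronous ring closure. A central transition state was therefore expected, and the hydrogen was expected to sit roughly evenly between the nitrogen that gives it up and the carbon that receives it, with both bonds stretched.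

Geometry comes before energy. At the saddle point the calculation gives 1.28 Å for C7-H3 and 2.11 Å for N1-N3 and 1.49 Å for N3-H3 at the transition state. For the electronic side of the same picture, bond orders are Wiberg bond orders in the IAO basis and charges are IAO charges, at B3LYP-D3(BJ)/def2-SVP on the data set's geometries. The calculation gives a C7-H3 bond order of 0.53 at the transition state, an N1-N3 bond order of 0.66 and an N3-H3 bond order of 0.39. The bond drawn double in the imine appears with a C7-N1 bond order of 1.31. On the hydrogen transfer as a share of each bond's change: C7-H3 has made 57% of its change in bond order, and N3-H3 has made 59% of its change in bond order. On the bond between the two nitrogen atoms: N1-N3 has made 66% of its change in bond order. Over the set of bonds, on average the three forming and breaking bonds stand at 61% of their change in bond order, and the calculation gives a synchronicity of 0.96 at the transition state. The charges in the ring are 0.21 e on H3 at the transition state, -0.60 e on N3 and -0.29 e on N1.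

The question of height needs a convention: what follows is electronic energy at B3LYP-D3/TZVP in the gas phase wherever nothing else is named, with each barrier counted from the separate reactants, each as the data set optimised it on its own. The RGD1 data set gives the energies, at B3LYP-D3/TZVP; ours, on the set's geometries, are the bond orders and charges, at B3LYP-D3(BJ)/def2-SVP; the set assigned the saddle point to this reaction with a trained classifier, and it reports no path followed from it at a DFT level. For the forward direction the calculation gives a barrier of 84.9 kcal/mol in electronic energy at B3LYP-D3/TZVP in the gas phase (above the separate reactants, each as the data set optimised it on its own). The balance of the two sides is a reaction energy of 12.3 kcal/mol in electronic energy at B3LYP-D3/TZVP in the gas phase (between the molecules of the two sides, each as the data set optimised it on its own). At this level the reaction is more uphill than the forecaster assumed. For the way back the calculation gives a reverse barrier of 72.5 kcal/mol in electronic energy at B3LYP-D3/TZVP in the gas phase (above the product as the data set optimised it on its own).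

The verdicts can now be taken item by item. On the barrier: the blind forecast of 52.0 kcal/mol for the barrier in electronic energy at B3LYP-D3/TZVP in the gas phase (above the separate reactants, each as the data set optimised it on its own) lies 32.9 kcal/mol under the calculated value. On the position of the saddle point: the blind forecast that the transition state would be central does not hold: the transition state is late. On the forming bond to carbon: the blind forecast of 1.38 Å for C7-H3 at the transition state is 0.10 Å longer than the calculated value and counts as a hit. On the breaking bond to nitrogen: the forecast of 1.32 Å for N3-H3 is 0.17 Å shorter than the calculated value.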